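To break in `CO[C:2]1=[C:4](COC(C)=O)[CH2:9][S:3](=O)(=O)[CH2:1]1>>CO[C:2]([C:4](COC(C)=O)=[CH2:9])=[CH2:1].O=[S:3]=O`: C9-S3 and C1-S3, the two bonds that hold sulfur in the ring. To make: only double bonds, between carbons already joined. As drawn, from left to right, this step is a cheletropic loss of sulfur dioxide from a 3-sulfolene to a diene.

Left side: the reactant `CO[C:2]1=[C:4](COC(C)=O)[CH2:9][S:3](=O)(=O)[CH2:1]1` is a single molecule, a five-membered cyclic sulfone. Its ring runs S3, C1, C2, C4, C9 and back to S3. S3 carries two oxo oxygens besides its two ring carbons. C1 and C9 are methylene carbons, each with two hydrogens and each bound to S3. C2 and C4 are joined by the ring's double bond. C2 carries a methoxy group. C4 carries an acetoxymethyl group, a methylene linked through oxygen to an acetyl.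

Right side: two separate molecules. `O=[S:3]=O` is sulfur dioxide, S3 with its two oxygens. `[CH2:9]=[C:4](COC(C)=O)[C:2](=[CH2:1])OC` is an open-chain diene, with the four carbons in the row C1, C2, C4, C9 and methylene ends at C1 and C9. C9-C4 rises to a double bond. C2-C1 rises to a double bond. C4-C2 drops to a single bond, linking the two inner carbons of the diene.

Each reaction energy is taken between the separate, relaxed molecules of the two sides; all energies are electronic energies in the gas phase; the geometries come from B3LYP-D3(BJ)/def2-SVP and stay the same at both levels. This step's reaction energy is 6.7 kcal/mol at B3LYP-D3(BJ)/def2-SVP and 15.9 kcal/mol at ωB97M-V/def2-TZVP, a shift of +9.2 kcal/mol. Over 493 counted steps of this class, the median shift is +8.8 kcal/mol, with eight of ten between +7.6 kcal/mol and +10.1 kcal/mol; this step, one of those counted, lies inside that span. For a further step in this class, the reaction energy at ωB97M-V/def2-TZVP is estimated as the one at B3LYP-D3(BJ)/def2-SVP plus 8.8 kcal/mol, give or take 1.3 kcal/mol, as far as that span reaches from the median; what the margin covers is the shift's spread among the counted steps, not the error of either level. On this step: 6.7 kcal/mol plus 8.8 kcal/mol gives 15.5 kcal/mol; at ωB97M-V/def2-TZVP the calculation gives 15.9 kcal/mol; the difference, 0.4 kcal/mol, is inside the margin.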